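`Cl[C:3]([CH:6]=[C:5]=[O:9])=[O:8].COC(=O)c1ccc([C:7](C)=[O:10])cc1>>COC(=O)c1ccc([C@@:7]2(C)[O:8][C:3](Cl)=[CH:6][C:5](=[O:9])[O:10]2)cc1`

`Cl[C:3]([CH:6]=[C:5]=[O:9])=[O:8].C[C:7](c1cc(F)cc(F)c1)=[O:10]>>C[C@:7]1(c2cc(F)cc(F)c2)[O:8][C:3](Cl)=[CH:6][C:5](=[O:9])[O:10]1`

The two reactions drawn here belong to one class: read from left to right, each is a [4+2] cycloaddition of an alpha-oxoketene with a carbonyl compound to a 1,3-dioxin-4-one.

What stays the same in both reactions is the alpha-oxoketene partner. Its ketene carbon C5 is double-bonded to O9 and to C6, and C6, which carries one hydrogen, is joined to the acid chloride carbon C3, which holds the chlorine and the carbonyl oxygen O8. The other partner is in each case an aryl methyl ketone, with carbonyl carbon C7 and oxygen O10. The chain O8, C3, C6, C5 supplies four atoms of the new ring, and C7 and O10 supply two.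

Two bonds form: O8-C7 and C5-O10. No atom leaves, and no bond is drawn as breaking outright. C7-O10, O8-C3 and C6-C5 each drop to a single bond, and C3-C6 rises to a double bond.

The one thing changed is the aryl group, which sits directly on C7, an atom that gains a bond. In the 4-(methoxycarbonyl)phenyl member that ring carries a methyl ester opposite its link to C7. In the 3,5-difluorophenyl member it carries two fluorines, both meta to that link. The ester and the fluorines have no reacting atom next to them.

Each product is a six-membered ring holding two oxygens, a carbon-carbon double bond and a carbonyl group. Around the ring run C7, O8, C3, C6, C5 and O10. C7 carries the methyl and the aryl group, C3 the chlorine, and C5 the carbonyl oxygen O9.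

Two barriers that lie 1.0 kcal/mol or less apart count as too close to call; both levels use one set of geometries, optimised at B3LYP-D3(BJ)/def2-SVP; either member's barrier starts from the separated molecules; the kind of energy and the medium stay the same throughout: electronic energy, in the gas phase.

At M06-2X/def2-TZVP one finds a barrier of 5.3 kcal/mol for the 4-(methoxycarbonyl)phenyl member and of 6.4 kcal/mol for the 3,5-difluorophenyl member; between the two lies a gap of 1.1 kcal/mol, the 4-(methoxycarbonyl)phenyl member being the lower.

For the 4-(methoxycarbonyl)phenyl member the barrier at ωB97M-V/def2-TZVP is 4.0 kcal/mol, for the 3,5-difluorophenyl member it is 5.0 kcal/mol, a gap of 1.0 kcal/mol: too close to call.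

Between M06-2X/def2-TZVP and ωB97M-V/def2-TZVP the two barriers move by -1.3 kcal/mol (the 4-(methoxycarbonyl)phenyl member) and -1.4 kcal/mol (the 3,5-difluorophenyl member); with its sign, as the 3,5-difluorophenyl member's barrier less the 4-(methoxycarbonyl)phenyl member's, the gap reads +1.1 kcal/mol and then +1.0 kcal/mol: a move of 0.1 kcal/mol.

For the 628 pairs counted in this class, which 377 reactions make up, the same change of level moves a barrier by 1.3 kcal/mol in the median and a pair's gap by 0.3 kcal/mol, sizes without sign; eight of ten gaps move by 0.6 kcal/mol or less; counted over the 302 pairs whose gap is called at M06-2X/def2-TZVP: the same order at ωB97M-V/def2-TZVP in 245, the other order in none, too close to call in 57; this pair is among those counted.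

As for a further pair of this class, carry the gap over from M06-2X/def2-TZVP to ωB97M-V/def2-TZVP unchanged and allow 0.6 kcal/mol, which covers eight cases of ten; against a gap's 0.3 kcal/mol, a barrier's own median move is 1.3 kcal/mol: twice as much or more; what is counted is what the change of level does to a pair's gap, not the error of either level.

Worked on this pair: a move of 0.1 kcal/mol, within the allowance of 0.6 kcal/mol; the order of the two is called at M06-2X/def2-TZVP and too close to call at ωB97M-V/def2-TZVP.

How often such an estimate holds was counted on some computed cases of the class; for further cases it may hold less often.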